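`CC[C@@H:9](Cc1ccccc1)[C:8](=O)[CH:1]=[N+:2]=[N-:5]>>CC[C@@H:9](Cc1ccccc1)[CH:1]=[C:8]=O.[N:2]#[N:5]`

`CC[C@H:9](C(C)C)[C:8](=O)[CH:1]=[N+:2]=[N-:5]>>CC[C@H:9](C(C)C)[CH:1]=[C:8]=O.[N:2]#[N:5]`

The pair shown is made of two reactions of a single class: each time, from left to right as drawn, a Wolff rearrangement.

Both reactions start from the same reacting unit: a carbonyl carbon C8, bonded to oxygen, with C9 on one side and the diazo carbon C1 on the other, and C1 carrying the chain of N2 and N5. On the left-hand side of each reaction stands one diazo ketone, with a positive formal charge on N2 and a negative one on N5. On the right-hand side of each stand two molecules: a ketene, with C1 doubly bonded to C8 and C8 doubly bonded to oxygen, and dinitrogen, made of N2 and N5, both free of formal charge. In both members the C9-C1 bond is new on the right-hand side, while the C9-C8 bond and the C1-N2 bond are gone. The C8-C1 bond rises to a double bond, and the N2-N5 bond, double on the left-hand side, is triple on the right-hand side.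

The one group that is changed stands on C9. The benzyl member has a benzyl group there, joined through its methylene carbon, with the phenyl ring one atom beyond. The isopropyl member has an isopropyl group there, joined through the carbon that bears its two methyl groups. On both sides the changed group sits directly on C9, an atom whose bonds change: C9 is joined to C8 on the left-hand side and to C1 on the right-hand side.

Lower means more negative or less positive, and a lower member is named only where the two differ by more than 1.0 kcal/mol; the level B3LYP-D3(BJ)/def2-SVP and the gas phase are common to the four reaction energies; one definition serves both members: right-hand side less left-hand side, taken between the separate, relaxed molecules of the two sides; structures are not part of the comparison: reactants and products are those of B3LYP-D3(BJ)/def2-SVP, and so are the harmonic frequencies; free energy is meant at 298.15 K, with each molecule as an ideal gas at 1 atm; one molecule ends as two in both reactions: translation and rotation are gained at the cost of vibration, a gain of entropy that the free energy counts and the electronic energy does not.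

In electronic energy the benzyl member shows a reaction energy of -20.4 kcal/mol, the isopropyl member one of -21.9 kcal/mol: a difference of 1.5 kcal/mol, and the isopropyl member lies lower.

In free energy the reaction energy of the benzyl member is -33.3 kcal/mol and that of the isopropyl member -35.5 kcal/mol; the isopropyl member's reaction energy is the lower of the two, by 2.2 kcal/mol.

Subtracting the benzyl member's reaction energy from the isopropyl member's gives the energy of a formal exchange: the isopropyl member's reaction forwards, the benzyl member's backwards.

From electronic energy to free energy, -12.9 kcal/mol is the shift of the benzyl member's reaction energy and -13.6 kcal/mol that of the isopropyl member's; with its sign, the difference is -1.5 kcal/mol before and -2.2 kcal/mol after the change, 0.7 kcal/mol apart.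

For 135 counted pairs from 108 reactions of the class, by size, reaction energies shift by 12.5 kcal/mol in the median and differences change by 0.4 kcal/mol; eight in ten differences change by no more than 0.7 kcal/mol; a lower member is named in electronic energy in 63 pairs; in free energy that member stays lower in 48, gives way in none, and the call is too close in 15; the pairs counted for the class include this pair.

In the case of one more pair from this class, the difference in electronic energy is kept as the estimate in free energy, with 0.7 kcal/mol either way covering eight cases out of ten; the lower member stays the lower in 48 of 63 pairs that can be ranked; one reaction energy alone shifts by 12.5 kcal/mol in the median, at least double the 0.4 kcal/mol of a difference; whether the harmonic treatment is right in itself, these counts do not say.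

Carried over unchanged, this pair's difference would be off by 0.7 kcal/mol, within the 0.7 kcal/mol allowed; and the isopropyl member keeps the lower reaction energy from electronic energy to free energy.

How often such an estimate holds was counted on some computed cases of the class; for further cases it may hold less often.

The electronic reaction energies are better taken from ωB97M-V/def2-TZVP, which on the same geometries gives -31.3 kcal/mol for the benzyl member and -34.7 kcal/mol for the isopropyl member.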